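The ethyl member: `CC/[CH:1]=[N+:2](/C)[O-:8].FC(F)C[C:9]#[CH:6]>>CC[C@H:1]1[N:2](C)[O:8][C:9](CC(F)F)=[CH:6]1`

The vinyl member: `C=C/[CH:1]=[N+:2](/C)[O-:8].FC(F)C[C:9]#[CH:6]>>C=C[C@@H:1]1[N:2](C)[O:8][C:9](CC(F)F)=[CH:6]1`

Taken from left to right as drawn, the one reaction is a 1,3-dipolar cycloaddition of a nitrone to an alkyne and so is the other.

The two structures differ at one place: C1 carries an ethyl group in the ethyl member and a vinyl group in the vinyl member. On the left-hand side of each reaction stand two molecules. One is the nitrone, with a double bond C1-N2, a methyl group on N2 and O8 bonded to N2; N2 carries a formal positive charge and O8 a formal negative charge. The other is a terminal alkyne, whose triple bond C6-C9 has a hydrogen on C6 and a difluorinated chain on C9. On the right-hand side stands one molecule, a neutral five-membered ring of C1, N2, O8, C9 and C6. In both members the right-hand side has two bonds that the left-hand side lacks, C1-C6 and O8-C9. None of the drawn connections is gone: C1-N2 drops to a single bond, and C6-C9, triple on the left, is double on the right. The formal charges on N2 and O8 are gone. The changed group sits on C1 on both sides, directly on an atom whose bonds change: on the left at the carbon end of C1-N2, on the right on the ring carbon that holds the new bond C1-C6.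

A reaction energy is, for both members, the difference between the separate, relaxed molecules of the two sides, left-hand side subtracted from right-hand side; gas phase and electronic energy are common to the four reaction energies; the four numbers rest on the structures optimised at B3LYP-D3(BJ)/def2-SVP; lower means more negative or less positive, and a lower member is named only where the two differ by more than 1.0 kcal/mol. At M06-2X/def2-TZVP the reaction energy of the ethyl member is -49.0 kcal/mol and that of the vinyl member -43.8 kcal/mol; the two differ by 5.2 kcal/mol, with the ethyl member the lower. Taken at ωB97M-V/def2-TZVP, the reaction energy is -52.0 kcal/mol in the ethyl member's case and -47.5 kcal/mol in the vinyl member's; the two differ by 4.5 kcal/mol, with the ethyl member the lower. Subtracting the ethyl member's reaction energy from the vinyl member's gives the energy of a formal exchange: the vinyl member's reaction forwards, the ethyl member's backwards. On going from M06-2X/def2-TZVP to ωB97M-V/def2-TZVP the reaction energy of the ethyl member shifts by -3.0 kcal/mol, the one of the vinyl member by -3.7 kcal/mol; that takes the difference from +5.2 kcal/mol to +4.5 kcal/mol: a change of 0.7 kcal/mol. The count for this class covers 293 pairs built from 297 reactions: the median sizes are 2.7 kcal/mol for the shift of a reaction energy and 0.3 kcal/mol for the change of a difference; in eight pairs out of ten the change stays at 0.6 kcal/mol or less; ranking is possible at M06-2X/def2-TZVP for 196 pairs: at ωB97M-V/def2-TZVP the ranking comes out the same in 183, opposite in none, too close to call in 13; this pair was itself counted. For one more pair from the class, the difference at ωB97M-V/def2-TZVP can be put equal to the one at M06-2X/def2-TZVP, a rule that is off by 0.6 kcal/mol or less eight times out of ten; of the 196 ranked pairs the ranking survives in 183; the 0.3 kcal/mol of a difference compares with 2.7 kcal/mol for a reaction energy on its own: at least double; the counts compare one setting with the other and give no verdict on either level. Held against that rule, this pair's difference changes by 0.7 kcal/mol, outside the rule's 0.6 kcal/mol; at M06-2X/def2-TZVP as at ωB97M-V/def2-TZVP, the lower reaction energy belongs to the ethyl member.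

How often such an estimate holds was counted on some computed cases of the class; for further cases it may hold less often.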